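What can be read off the drawing before any number is asked for? The reactant is `Cl[C:1]([O:9][CH2:4][CH:8]=[CH2:3])=[CH2:7]`. C1 carries a chlorine, a double bond to the methylene end C7 and a single bond to O9. O9 is joined to the methylene carbon C4, which is followed by C8 and the terminal methylene C3. The product is `Cl[C:1](=[O:9])[CH2:7][CH2:3][CH:8]=[CH2:4]`, with the chlorine still on C1.

Which bonds must change to get from one drawing to the other? C7-C3 forms. O9-C4 breaks. C1-O9 rises to a double bond and C4-C8 rises to a double bond. C7-C1 drops to a single bond and C8-C3 drops to a single bond. The six reacting atoms C7, C1, O9, C4, C8 and C3 make up a ring at the transition state, and its shape in this calculation is a boat.

What would one expect from the structures alone? The forecaster reasoned that a boat ring should cost extra energy, and it reasoned that the chlorine on C1 could give back only a small part of that, so the barrier was expected to be set accordingly. The forecaster argued that O9-C4 should give way sooner than C7-C3 closes, because the two fragments left by the cleavage would each be comfortable. It reasoned that the chlorine on C1 would help the oxygen-bearing fragment carry charge. The forecaster pictured a transition state midway between reactant and product. It expected a single saddle with no intermediate on the way.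

What has to be fixed before a number means anything? For the energies, the level is B3LYP-D3(BJ)/def2-SVP in the gas phase and the energies are given in electronic energy, unless something else is named; a barrier is counted from the minimum at the reactant end of the path. For the bonds, the bond orders are of Wiberg's kind, in the IAO basis and the charges are IAO charges.

Where do the two ends of the ring stand on the way up? The pair to look at is the carbon-oxygen bond that opens and the carbon-carbon contact that closes: 25% into the stretch of the path in which the bonds change, the electronic energy at B3LYP-D3(BJ)/def2-SVP in the gas phase stands at 18.4 kcal/mol above the minimum at the reactant end of the path; C7-C3 is 2.67 Å long (bond order 0.11), O9-C4 is 1.76 Å long (0.62).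

Where does the top lie? According to the calculation, the transition state comes at 38% of the stretch of the path in which the bonds change. On its position: the blind forecast that the transition state would be central does not hold: judged by how far the bond changes have come, the transition state is early.

How high is that top? The calculation gives a 20.7 kcal/mol barrier in electronic energy above the minimum at the reactant end of the path at B3LYP-D3(BJ)/def2-SVP in the gas phase. A single-point energy on the same geometry gives a 25.9 kcal/mol barrier in electronic energy above the minimum at the reactant end of the path at ωB97M-V/def2-TZVP//B3LYP-D3(BJ)/def2-SVP in the gas phase. On the height: the blind forecast of 32.0 kcal/mol for the barrier in electronic energy above the minimum at the reactant end of the path at B3LYP-D3(BJ)/def2-SVP in the gas phase came out 11.3 kcal/mol too high.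

Do the two bonds change as one or in turn? At the saddle point, O9-C4 is further along than C7-C3 at the transition state. The calculation finds that O9-C4 reaches half of its change at 35% of the stretch of the path in which the bonds change, and that C7-C3 reaches half of its change at 59% of that stretch. On the sequence: the blind forecast that O9-C4 would change before C7-C3 along the path holds: along the path O9-C4 changes before C7-C3.

Is there any stop between the saddle and the product? On the shape of the path: the forecast that the path would run in one stage holds: the path has a single stage.

What remains to be checked is the product end, where the same two distances and the energy are worth a look: 97% into the stretch of the path in which the bonds change, the electronic energy at B3LYP-D3(BJ)/def2-SVP in the gas phase stands at -12.7 kcal/mol above the minimum at the reactant end of the path; C7-C3 is 1.72 Å long (bond order 0.89), O9-C4 is 2.48 Å long (0.03).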